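I write the step down and look at it: `C[C:9]1(C#N)[N:1]=[N:8][CH2:4][CH2:7]1>>C[C:9](C#N)=[N+:1]=[N-:8].[CH2:4]=[CH2:7]`.

The forecaster thought of a ring coming apart, the reverse of a diazo compound adding across an alkene. I check that against the drawing. The ring has five atoms: C9, N1, N8, C4 and C7. C9 bears a methyl group and a cyano group. C4-N8 and C9-C7 break. The products are a diazo compound and ethylene. That much is settled, and I move on.

The forecaster reasoned that the substituents on C9 would shape the transition state. It reasoned that C9 could best carry radical or negative character as its bond to C7 stretched. The forecaster expected C9-C7 to be much longer than C4-N8 at the transition state. C4-N8 should be only moderately stretched. It thought the cyano group would stabilise the diazo product and so lower the barrier. The fragmentation should still be clearly uphill, since the bonding lost should outweigh the bonding gained. Because the step should be uphill, the transition state should be late. The forecaster pictured a diazo compound loosely held to ethylene. It judged the height of the barrier by thermal extrusion from rings of this kind that carry such a group.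

Now I turn to the optimised structures, one breaking bond at a time. I start with the carbon-nitrogen bond. The calculation has C4-N8 at 1.48 Å at the reactant end of the path and C4-N8 at 2.21 Å at the transition state. The forecast of 2.10 Å for C4-N8 was 0.11 Å too short, which counts as a hit.

I take the carbon-carbon bond next, and I read it the same way. The computed structures have C9-C7 at 1.54 Å at the reactant end of the path and C9-C7 at 2.25 Å at the transition state. The forecast of 2.35 Å for C9-C7 was 0.10 Å too long, which counts as a hit. Still, C9-C7 and C4-N8 are closer in length at the transition state than the forecaster expected.

What motion carries the molecule across the pass? The saddle point has a single imaginary frequency of 452i cm-1. Of the stretching of the two breaking bonds in the imaginary mode, C4-N8 makes up 43%. Of the stretching of the two breaking bonds in the imaginary mode, C9-C7 makes up 57%.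

Lengths alone leave me short of an answer, and I want bond orders too. For these, charges are IAO charges and bond orders are Wiberg bond orders in the IAO basis, at B3LYP-D3(BJ)/def2-SVP. The two breaking bonds come first on my list. The saddle point has C4-N8 with a bond order of 0.33 at the transition state and C9-C7 with a bond order of 0.33. N1-N8, C7-C4 and C9-N1 are the bonds I read next. Here the calculation has N1-N8 with a bond order of 2.29, C7-C4 with a bond order of 1.61 and C9-N1 with a bond order of 1.18.

How far has each breaking bond come? C4-N8 has made 67% of its change in bond order, and C9-C7 has made 66% of its change in bond order. On average the two breaking bonds stand at 66% of their change in bond order. At the transition state, C4-N8 and C9-C7 are about equally far along, and along the path the bonds change in one stage. Where on the path does the saddle point stand? The blind forecast that the transition state would be late holds: this is a late transition state.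

Energies remain, and I need their terms settled before I write one down. For all of them, the level is ωB97M-V/def2-TZVP//B3LYP-D3(BJ)/def2-SVP in the gas phase and the energies are given in electronic energy, unless something else is named; a barrier is counted from the minimum at the reactant end of the path. I take the two ends of the path. The calculation arrives at a 36.3 kcal/mol reaction energy in electronic energy between the minima at the two ends of the path at ωB97M-V/def2-TZVP//B3LYP-D3(BJ)/def2-SVP in the gas phase.

One question is left: how high is the pass? The step has a barrier in electronic energy above the minimum at the reactant end of the path at ωB97M-V/def2-TZVP//B3LYP-D3(BJ)/def2-SVP in the gas phase that comes to 54.4 kcal/mol. The blind forecast of 40.0 kcal/mol for the barrier in electronic energy above the minimum at the reactant end of the path at ωB97M-V/def2-TZVP//B3LYP-D3(BJ)/def2-SVP in the gas phase was 14.4 kcal/mol too low.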